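For `o1c(=O)nc([nH]1)-c1c(-c2ccc(CN([CH:6]C(C)C)C(CC)=O)cc2)cccc1.C(=O)(OC)[CH:9]=[CH2:5]>>COC(=O)[CH:9][CH2:5][C@H:6](N(Cc1ccc(cc1)-c1ccccc1-c1nc(=O)o[nH]1)C(=O)CC)C(C)C`, which bonds change, how long are they at the saddle point, and how high does the barrier lie?

In the substrate, C6 is the radical carbon: it bears one hydrogen, the isopropyl group and the amide nitrogen, and that nitrogen carries a propanoyl group and a substituted benzyl group. In the methyl acrylate, C5 is the methylene end of the alkene and C9 bears the ester group. The change drawn is an attack of a carbon radical on an alkene that bears an acceptor group.

One bond forms, C6-C5, and no bond breaks as drawn. C5-C9 turns into a single bond, and the radical carbon of the product is C9, next to the ester group. Two questions about the geometry are open. How far apart are C6 and C5 at the saddle point? And how much has the alkene bond changed there?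

The optimised structures give C5-C9 at 1.33 Å at the path's reactant end. The new bond appears with C6-C5 of length 2.29 Å at the transition state, alongside C5-C9 measuring 1.36 Å at the saddle point. The two bonds then come out as C6-C5 measuring 1.56 Å in the path's last minimum and C5-C9 measuring 1.48 Å at the path's end.

That leaves the energies. For these, the scale is gas-phase free energy (1 atm, 298 K, low modes after Grimme), from the complex of the two partners. OrbMol v2 (a neural network potential) yielded the energies and geometries. How high is the climb to the transition state? The computation shows a 6.6 kcal/mol barrier. And where does the step finish? For the whole step, the computed value is a -14.4 kcal/mol reaction energy, from the first minimum to the last. A single conformer and arrangement of the partners was followed, and a lower one may exist. The potential imitates ωB97M-V with def2-TZVPD.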